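`C[CH:1]([CH3:9])[S@@:8](C)=[N:3]C(=O)c1ccc(C#N)cc1`

You have three bonds to deal with here: H9-N3 has to be made, while H9-C9 and C1-S8 have to be broken, as the reaction shows when drawn out: `C[CH:1]([CH3:9])[S@@:8](C)=[N:3]C(=O)c1ccc(C#N)cc1>>C[CH:1]=[CH2:9].C[S:8][NH:3]C(=O)c1ccc(C#N)cc1`. The step drawn here, read from left to right, is a syn elimination of a sulfilimine over five centres, the nitrogen taking the beta hydrogen, giving an alkene and a sulfenamide. What are you looking at on the left? A single molecule, `C[CH:1]([CH3:9])[S@@:8](C)=[N:3]C(=O)c1ccc(C#N)cc1`. Its sulfur, S8, carries a methyl group, the carbon C1 and a double bond to N3, and the drawing fixes the configuration at S8. What sits on C1? This is the middle carbon of an isopropyl group, so it bears one hydrogen, a plain methyl group and C9, and C9 is the second methyl group of that isopropyl, the one that holds H9. And what about N3? It starts with no hydrogen, and its other bond goes to a carbonyl carbon, which is attached to a benzene ring with a cyano group in the para position. What is new on the right? You now have two molecules, `[CH2:9]=[CH:1]C` and `C[S:8][NH:3]C(=O)c1ccc(C#N)cc1`. In the first, C9-C1 rises to a double bond, and C9 has become a methylene end. In the second, N3 bears the former H9, and the sulfur, now free of C1, holds its methyl group and a single bond to nitrogen. Both barriers are electronic energies in the gas phase, counted from the reactant at its lowest located minimum, on geometries from B3LYP-D3(BJ)/def2-SVP. Between B3LYP/def2-SVP and B3LYP-D3(BJ)/def2-SVP this step's barrier moves by -0.6 kcal/mol: from 24.6 kcal/mol to 24.0 kcal/mol. Computed alike, 95 steps of its class show a median move of 0.0 kcal/mol; eight of ten moves range from -0.8 kcal/mol to +0.8 kcal/mol: this step lies inside that span. The class's median move, 0.0 kcal/mol, is slight, and the allowance is what counts; on a next step computed alike the B3LYP/def2-SVP barrier and the class's median together estimate the barrier that B3LYP-D3(BJ)/def2-SVP would give, allowance 0.8 kcal/mol: eight of ten or more of the steps counted came within the allowance. The bare distance between this step's two barriers is 0.6 kcal/mol; the sum comes to 24.6 kcal/mol with the median, 0.6 kcal/mol away: within the allowance. This step is not among the 95 steps counted. On the same geometries the more reliable ωB97M-V/def2-TZVP gives this step a barrier of 36.0 kcal/mol.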